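`COC(=O)[N-:1][N+:8](C)=[CH2:5].C[CH:9]=[CH2:2]`

Two bonds have to be made here: C5-C2 forms and N1-C9 forms. Nothing is cleaved outright. The partners are `COC(=O)[N-:1][N+:8](C)=[CH2:5]` and `C[CH:9]=[CH2:2]`, and what comes out is `COC(=O)[N:1]1[N:8](C)[CH2:5][CH2:2][C@H:9]1C`.

What can be read from the drawings alone? N1 bears the formal negative charge and the methyl ester of a carbamate; N8, its neighbour, bears the formal positive charge and a methyl group, and is doubly bonded to the methylene carbon C5. In propene, C2 is the methylene end and C9 holds the methyl group. C5-N8 drops to a single bond, and C2-C9 drops to a single bond. N1, N8, C5, C2 and C9 are joined in a closed chain in the product, so a five-membered ring results, and both formal charges are gone. The saddle point located in the calculation is the endo one.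

The drawings leave three things open. How high is the climb? Where on the path does its top lie? And where do the two new bonds stand at each point that can be inspected?

A sceptic asks what the words mean ahead of any number. On bonding, bond orders are Wiberg bond orders in the IAO basis. On energy, the level is B3LYP-D3(BJ)/def2-SVP in the gas phase and the energies are given in electronic energy, unless something else is named; a barrier is counted from the complex of the two partners.

Begin on the reactant side and look at the two gaps, from C5 to C2 and from N1 to C9. There, 24% into the stretch of the path in which the bonds change, the electronic energy at B3LYP-D3(BJ)/def2-SVP in the gas phase stands at 5.4 kcal/mol above the complex of the two partners; C5-C2 is 2.52 Å long (bond order 0.15), N1-C9 is 2.49 Å long (0.12).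

Where is the top? In the computed path, the transition state lies at 42% of the stretch of the path in which the bonds change, and judged by how far the bond changes have come, the transition state is early. How do the atoms stand at that place? 42% into the stretch of the path in which the bonds change, the electronic energy at B3LYP-D3(BJ)/def2-SVP in the gas phase stands at 7.6 kcal/mol above the complex of the two partners; C5-C2 is 2.24 Å long (bond order 0.35), N1-C9 is 2.33 Å long (0.25).

Does the path pause anywhere between the making of one bond and the making of the other? Along the path the bonds change in one stage. For each bond its own mark on the path can be named: C5-C2 is half changed at 50% of the stretch of the path in which the bonds change, and N1-C9 is half changed at 61% of that stretch.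

How high, then, is the climb? The path's own level yields a 7.6 kcal/mol barrier in electronic energy above the complex of the two partners at B3LYP-D3(BJ)/def2-SVP in the gas phase. How does a second functional, applied to the same geometries, count it? The answer is an 11.5 kcal/mol barrier in electronic energy above the complex of the two partners at ωB97M-V/def2-TZVP//B3LYP-D3(BJ)/def2-SVP in the gas phase.

What remains to be known is the product end: are the two gaps now of bonding length, and where does the energy stand? Close to the end of the stretch, 96% into the stretch of the path in which the bonds change, the electronic energy at B3LYP-D3(BJ)/def2-SVP in the gas phase stands at 30.7 kcal/mol below the complex of the two partners; C5-C2 is 1.56 Å long (bond order 0.97), N1-C9 is 1.69 Å long (0.84).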